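`COC(OC)[S@:6](=O)[O:7][CH2:1][C:5](Cl)=[CH2:3]`

Start with the ring of five reacting atoms at the saddle point: S6, O7, C1, C5 and C3. Here is the step that holds them: `COC(OC)[S@:6](=O)[O:7][CH2:1][C:5](Cl)=[CH2:3]>>COC(OC)[S:6](=O)([CH2:3][C:5](Cl)=[CH2:1])=[O:7]`

The step drawn here, read from left to right, is a [2,3] rearrangement of an allyl sulfinate to an allyl sulfone.

What can you read off the drawing? In the reactant, O7 links S6 to C1, C1 is joined to C5, C5 carries the chlorine, and C3 is the methylene end of the double bond. On the right, C3 is bonded to sulfur and C1 is the methylene end. Which bonds change? C3-S6 forms and C1-O7 breaks. C3-C5 drops to a single bond, C5-C1 rises to a double bond, and O7-S6 rises to a double bond.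

The saddle point and the minima on both sides were optimised at B3LYP-D3(BJ)/def2-SVP in the gas phase. Every other level you meet today is a single point on those structures. So, two questions: how high is this barrier at each level, and how far does each value lie from the value at the level of the optimisation?

One convention before any number: unless the sentence names something else, read every energy as electronic energy at B3LYP-D3(BJ)/def2-SVP in the gas phase and every barrier as measured from the reactant at its lowest located minimum.

What does the saddle point cost, then? The optimisation level itself gives a barrier of 32.8 kcal/mol above the reactant at its lowest located minimum, in electronic energy at B3LYP-D3(BJ)/def2-SVP in the gas phase. Keep the structures and take the next single point: it gives a barrier of 34.1 kcal/mol above the reactant at its lowest located minimum, in electronic energy at B3LYP/6-31G(d)//B3LYP-D3(BJ)/def2-SVP in the gas phase. Now change the name of the method, and you read a barrier of 42.0 kcal/mol above the reactant at its lowest located minimum, in electronic energy at M06-2X/6-31G(d)//B3LYP-D3(BJ)/def2-SVP in the gas phase. Then change the basis set, and you read a barrier of 40.1 kcal/mol above the reactant at its lowest located minimum, in electronic energy at M06-2X/6-311+G(d,p)//B3LYP-D3(BJ)/def2-SVP in the gas phase. One more name remains, and it gives a barrier of 41.6 kcal/mol above the reactant at its lowest located minimum, in electronic energy at ωB97X-D/def2-SVP//B3LYP-D3(BJ)/def2-SVP in the gas phase.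

What separates the two ends of the step? Take the levels in the same order. You begin with a reaction energy of 3.2 kcal/mol between the reactant and the product, each at its lowest located minimum, in electronic energy at B3LYP-D3(BJ)/def2-SVP in the gas phase. Next stands a reaction energy of 3.7 kcal/mol between the reactant and the product, each at its lowest located minimum, in electronic energy at B3LYP/6-31G(d)//B3LYP-D3(BJ)/def2-SVP in the gas phase. Then comes a reaction energy of 3.4 kcal/mol between the reactant and the product, each at its lowest located minimum, in electronic energy at M06-2X/6-31G(d)//B3LYP-D3(BJ)/def2-SVP in the gas phase. After that you have a reaction energy of 3.5 kcal/mol between the reactant and the product, each at its lowest located minimum, in electronic energy at M06-2X/6-311+G(d,p)//B3LYP-D3(BJ)/def2-SVP in the gas phase. The list closes with a reaction energy of 2.7 kcal/mol between the reactant and the product, each at its lowest located minimum, in electronic energy at ωB97X-D/def2-SVP//B3LYP-D3(BJ)/def2-SVP in the gas phase.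

Now return to the barrier and set each single point beside the optimisation level, in that order once more. Begin here: in electronic energy in the gas phase, the change from B3LYP-D3(BJ)/def2-SVP to B3LYP/6-31G(d)//B3LYP-D3(BJ)/def2-SVP raises the barrier, counted from the reactant at its lowest located minimum, by 1.3 kcal/mol. Take the next name: in electronic energy in the gas phase, the change from B3LYP-D3(BJ)/def2-SVP to M06-2X/6-31G(d)//B3LYP-D3(BJ)/def2-SVP raises the barrier, counted from the reactant at its lowest located minimum, by 9.2 kcal/mol. Keep that method and change the basis set: in electronic energy in the gas phase, the change from B3LYP-D3(BJ)/def2-SVP to M06-2X/6-311+G(d,p)//B3LYP-D3(BJ)/def2-SVP raises the barrier, counted from the reactant at its lowest located minimum, by 7.3 kcal/mol. And for the last name on your list, in electronic energy in the gas phase, the change from B3LYP-D3(BJ)/def2-SVP to ωB97X-D/def2-SVP//B3LYP-D3(BJ)/def2-SVP raises the barrier, counted from the reactant at its lowest located minimum, by 8.8 kcal/mol. Outside that comparison, for steps of this kind the more reliable ωB97M-V/def2-TZVP puts the reaction energy about 12 kcal/mol lower than M06-2X/6-311+G(d,p) does, which would make it about -8 kcal/mol for this step. In electronic energy the step is therefore downhill, not uphill. ωB97M-V/def2-TZVP also gives this step a barrier of 37.7 kcal/mol.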